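The forecaster saw the two drawn structures, the bonds that change, and the conditions under which the step was to be treated. It saw no energy, no distance and no bond order. The starting material is `C=C[C:6](=[O:5])[C:7](C)(O)[O:3]C`, a vinyl ketone whose carbonyl carbon C6 is joined to a carbon, C7, that bears a methyl group, a hydroxyl group and a methoxy group. The outcome is `C=C[C:6]1([O:3]C)[O:5][C:7]1(C)O`, in which C6, O5 and C7 make up a three-membered ring. With the labels in place the step reads `C=C[C:6](=[O:5])[C:7](C)(O)[O:3]C>>C=C[C:6]1([O:3]C)[O:5][C:7]1(C)O`. The methoxy oxygen O3 is detached from C7, where C7-O3 breaks, and is attached to the former carbonyl carbon, where C6-O3 forms. The former carbonyl oxygen is attached to the carbon that O3 has left, where C7-O5 forms. The carbonyl bond C6-O5 drops to a single bond. Nothing leaves the molecule, and the four reacting atoms C6, O5, C7 and O3 form a ring of four at the transition state.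

From these structures alone the forecaster reasoned toward a barrier. It thought that the hydroxyl oxygen remaining on C7 would ease the departure of the methoxy group. It reasoned also that the carbonyl carbon should accept the incoming oxygen readily. Against this the forecaster argued that a ketone carbonyl would be given up for a small ring carrying four substituents. The forecaster concluded that such a reorganization, with neither acid nor base to mediate it, should be costly. On the look of the transition state, the forecaster assumed that the step would cost energy overall and that the saddle point should therefore already look like the ring. It expected C7-O3 to be stretched clearly beyond a bond, and it expected C7-O5 to be closing already at a distance under that of the departing oxygen.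

The geometry comes before the energy. In the starting material the calculation gives a C7-O3 distance of 1.43 Å at the reactant end of the path. At the saddle point it gives lengths of 1.58 Å for C6-O3 and 2.24 Å for C7-O5 and 2.22 Å for C7-O3 at the transition state. For the two contacts of C7, C7-O5 at the transition state, 2.24 Å, and C7-O3, 2.22 Å, are about the same. The finished ring shows a C7-O5 distance of 1.44 Å at the product end of the path, and the migrated methoxy group shows a C6-O3 distance of 1.38 Å.

How far each bond has gone is a question of bond orders, and here by bond order is meant the Wiberg bond order in the IAO basis, by charge the IAO charge, at B3LYP-D3(BJ)/def2-SVP. According to the calculation, C7-O3 stands at 82% of its change in bond order at the transition state, and C6-O3 stands at 65% of its change in bond order. For the ring closure, C7-O5 stands at 18% of its change in bond order. As for the sequence, along the path C6-O3 lags behind C7-O3, and along the path C6-O3 changes before C7-O5. The calculation also finds that the path runs in one stage, with a synchronicity of 0.66 at the transition state. The carbonyl bond retains a C6-O5 bond order of 1.32 at the transition state. The charge on the carbonyl oxygen can be followed as well: the calculation gives O5 with a charge of -0.41 e at the reactant end of the path and then O5 with a charge of -0.62 e at the transition state. Over all three bonds, on average the three forming and breaking bonds stand at 55% of their change in bond order.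

The energies need a convention: barriers are counted from the minimum at the reactant end of the path; unless something else is named they are given in electronic energy, in the gas phase, at ωB97M-V/def2-TZVP//B3LYP-D3(BJ)/def2-SVP. The calculation gives a barrier of 54.9 kcal/mol in electronic energy above the minimum at the reactant end of the path at ωB97M-V/def2-TZVP//B3LYP-D3(BJ)/def2-SVP in the gas phase. For the step as a whole it gives a reaction energy of 15.2 kcal/mol in electronic energy between the minima at the two ends of the path at ωB97M-V/def2-TZVP//B3LYP-D3(BJ)/def2-SVP in the gas phase.

The verdicts can now be taken item by item. On the height of the barrier, the blind forecast of 48.0 kcal/mol for the barrier in electronic energy above the minimum at the reactant end of the path at ωB97M-V/def2-TZVP//B3LYP-D3(BJ)/def2-SVP in the gas phase came out 6.9 kcal/mol too low. On the departing methoxy oxygen, the blind forecast of 2.00 Å for C7-O3 at the transition state came out 0.22 Å too short. On the closing ring bond, the forecast of 1.80 Å for C7-O5 came out 0.44 Å too short. On the place of the saddle point along the path, the blind forecast that the transition state would be late does not hold: the transition state is central.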